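Bonds to make and break in `CC(=O)c1ccc([C:1]#[C:6][CH2:3][O:8][S:5]C)cc1>>CC(=O)c1ccc([C:1]([S@@:5](C)=[O:8])=[C:6]=[CH2:3])cc1`: C1-S5 forms, C3-O8 breaks. As drawn, from left to right, this step is a [2,3]-sigmatropic rearrangement of a propargylic sulfenate to an allenyl sulfoxide.

Start with the reactant, `C[S:5][O:8][CH2:3][C:6]#[C:1]c1ccc(C(C)=O)cc1`. Reading from the sulfur end: S5 carries a methyl group and is singly bonded to O8; O8 is joined to the methylene carbon C3; C3 is joined to the alkyne carbon C6; and C6 is triple-bonded to C1. C1 is the alkyne carbon attached to the benzene ring, and that six-membered ring carries an acetyl group para to the alkyne. The reacting atoms make an open chain of five: S5, O8, C3, C6, C1. The methyl group, the benzene ring and the acetyl group all stand outside that chain. C3 has two hydrogens, and both stay on it. C6 carries no substituent, just its two chain neighbours C1 and C3.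

Now the changes. The new C1-S5 bond joins the two ends of the chain. Breaking C3-O8 takes the oxygen off the methylene carbon. C1-C6 drops to a double bond, C6-C3 rises to a double bond, and O8-S5 rises to a double bond. At the saddle point the reacting atoms C1, C6, C3, O8 and S5 form a ring of five atoms.

New in the product, `[CH2:3]=[C:6]=[C:1](c1ccc(C(C)=O)cc1)[S@@:5](C)=[O:8]`: an allene running C1, C6, C3 and ending in a methylene group, with C1 now bearing sulfur beside its aryl ring. S5 is a sulfoxide sulfur, drawn as one configuration. Reactant and product are isomers, one molecule in and one molecule out, neutral as drawn.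

The geometries come from B3LYP-D3(BJ)/def2-SVP; the barriers, electronic energies in the gas phase, count from the reactant at its lowest located minimum. Between B3LYP/def2-SVP and B3LYP-D3(BJ)/def2-SVP this step's barrier moves by -3.5 kcal/mol: from 24.7 kcal/mol to 21.2 kcal/mol. Its class, 42 steps computed alike, has a median of -2.3 kcal/mol for that change, with eight of ten from -4.0 kcal/mol to -0.5 kcal/mol: this step lies inside that span. In eight of ten or more of these steps the class's median, added to the barrier at B3LYP/def2-SVP, gave the barrier at B3LYP-D3(BJ)/def2-SVP to within 1.8 kcal/mol: on a next step of the class computed alike allow for that much. For this step too the sum came within the allowance: 22.4 kcal/mol, 1.2 kcal/mol from its barrier at B3LYP-D3(BJ)/def2-SVP; with nothing added the two barriers lie 3.5 kcal/mol apart; this step is itself among the 42 steps counted.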